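The forecaster thought of the sulfur atom first, and of what it would reach for. Before that thought can be tested, the drawn step has to be on the table: `CC(=O)C[S:3]C.C[CH2:8][Cl:7]>>CC(=O)C[S@+:3](C)[CH2:8]C.[Cl-:7]`. As drawn, from left to right, this step is a bimolecular alkylation of a sulfide by an alkyl halide to a sulfonium salt. Partner A is `C[S:3]CC(C)=O`, which bears S3, and partner B is `C[CH2:8][Cl:7]`, which bears Cl7 and C8.

The drawing settles some things without any computing. S3 carries a methyl group and a methylene group, and that methylene leads on to a ketone carbonyl. C8 carries a methyl group and Cl7. S3-C8 forms and C8-Cl7 breaks. The formal charges can be read off as well: two neutral molecules on the left, a sulfonium cation and a chloride anion on the right. Everything beyond that has to be reasoned or computed.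

What would somebody make of this with the structures alone? The forecaster reasoned that the carbonyl group would draw some electron density away from S3. It thought that S3 should be somewhat less nucleophilic for that reason. The forecaster judged that chloride would be a moderate leaving group. The forecaster assumed that the charge-separated products would lie above the neutral complex. It concluded that the barrier should be the one usual for a neutral sulfide and an alkyl chloride. The forecaster inferred from the same assumption that the transition state would be late. It pictured S3-C8 as still long, and it pictured C8-Cl7 as stretched well past its normal length.

Each of those claims now needs a number, and the shape of the path has to be known before any of them can be read. Does anything stand between the two ends? The path has a single stage.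

Then the geometry. Any stretch has to be judged from a starting value, and the calculation starts from a C8-Cl7 distance of 1.84 Å at the reactant end of the path. How far apart are those two atoms at the saddle point? The optimised structure has a C8-Cl7 distance of 2.45 Å at the transition state, and the forecast of 2.40 Å for C8-Cl7 was 0.05 Å too short, which counts as a hit. The incoming atom needs the same check, and here the structure shows an S3-C8 distance of 2.50 Å. The forecast of 2.30 Å for S3-C8 was 0.20 Å too short. How straight is the line through the three atoms? They stand at an angle S3-C8-Cl7 of 160° at the transition state. The new bond ends up with an S3-C8 distance of 1.84 Å at the product end of the path.

Distances alone leave open how much bonding is present, and a yardstick has to be named for that: by bond order is meant the Wiberg bond order in the IAO basis, by charge the IAO charge, at B3LYP-D3(BJ)/ma-def2-SVP (with p functions on hydrogen). The saddle point has S3-C8 with a bond order of 0.38 at the transition state and C8-Cl7 with a bond order of 0.40. Measured against the two ends of the path, S3-C8 has made 39% of its change in bond order, and C8-Cl7 has made 59% of its change in bond order. The two forming and breaking bonds have made 49% of their change in bond order on average, with a synchronicity of 0.80 at the transition state. As to the place of the saddle point on the path, the blind forecast that the transition state would be late does not hold: the transition state is central.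

What has happened to the electrons by then? Each atom has to be compared with itself. S3 passes from a charge of 0.08 e on S3 at the reactant end of the path to a charge of 0.29 e on S3 at the transition state. C8 goes from a charge of -0.18 e on C8 at the reactant end of the path to a charge of -0.09 e on C8 at the transition state. Cl7 goes from a charge of -0.19 e on Cl7 at the reactant end of the path to a charge of -0.69 e on Cl7 at the transition state. Counted by molecule, partner A has given up 0.30 e of charge at the transition state, and partner B has taken up 0.30 e of charge at the transition state. Which way round do the frontier orbitals pair up? The gap from the HOMO of partner B to the LUMO of partner A at B3LYP-D3(BJ)/ma-def2-SVP (with p functions on hydrogen), 7.1 eV, is larger than the gap from the HOMO of partner A to the LUMO of partner B at B3LYP-D3(BJ)/ma-def2-SVP (with p functions on hydrogen), 6.6 eV.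

Energies remain, and no energy means anything until its terms are fixed: barriers are counted from the complex of the two partners; unless something else is named they are given in electronic energy, in a conductor-like polarizable continuum model of acetonitrile, at ωB97M-V/def2-TZVP//B3LYP-D3(BJ)/ma-def2-SVP (with p functions on hydrogen); the geometries were optimised in that medium too. What does reaching the saddle point cost each partner, and what comes back from their contact? The 0.1 kcal/mol of electronic energy to distort partner A, the 26.3 kcal/mol of electronic energy to distort partner B and the electronic interaction energy of -10.9 kcal/mol between them add up to the barrier of 15.5 kcal/mol in electronic energy above the separated molecules at B3LYP-D3(BJ)/ma-def2-SVP (with p functions on hydrogen) in a conductor-like polarizable continuum model of acetonitrile. What separates the two ends of the path? The calculation places a -1.5 kcal/mol reaction energy in electronic energy between the minima at the two ends of the path at ωB97M-V/def2-TZVP//B3LYP-D3(BJ)/ma-def2-SVP (with p functions on hydrogen) in a conductor-like polarizable continuum model of acetonitrile between them. One question is left: how high is the saddle point above the complex? The answer is a barrier in electronic energy above the complex of the two partners at ωB97M-V/def2-TZVP//B3LYP-D3(BJ)/ma-def2-SVP (with p functions on hydrogen) in a conductor-like polarizable continuum model of acetonitrile that comes to 26.4 kcal/mol. The blind forecast of 27.0 kcal/mol for the barrier in electronic energy above the complex of the two partners at ωB97M-V/def2-TZVP//B3LYP-D3(BJ)/ma-def2-SVP (with p functions on hydrogen) in a conductor-like polarizable continuum model of acetonitrile was 0.6 kcal/mol too high, which counts as a hit.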